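Let us begin with what the forecaster can see: the two structures, the bonds that change, the level, the medium and the question, and none of the numbers of the calculation. We put the same thing on the board, `CC(=O)[N:2]=[S@:9](c1ccco1)[CH2:4][C:7](C)=[CH2:5]>>CC(=O)[N:2]([CH2:5][C:7](C)=[CH2:4])[S:9]c1ccco1`. The step drawn here, read from left to right, is a [2,3] rearrangement of an allyl sulfilimine to an N-allyl sulfenamide.

We read the left side slowly. N2 carries the acetyl group and is drawn double to S9. S9 also holds the furan ring through one of its ring carbons, and it holds C4, a methylene carbon. C4 is joined to C7, which bears a methyl group and is drawn double to the methylene end C5. On the right side N2 has three neighbours: the acetyl carbon, S9 and C5. S9 now has two neighbours, N2 and the furan carbon. So C5-N2 forms and C4-S9 breaks, while N2-S9 and C5-C7 each drop to a single bond and C7-C4 rises to a double bond. The methylene end that is free on the left ends up on nitrogen, and the methylene that holds sulfur on the left becomes the free alkene end on the right.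

How would one reason from this alone? The forecaster reasoned that a weak carbon-sulfur bond would be traded for a strong carbon-nitrogen bond. It expected sulfur to relax to a normal divalent state and the step to be strongly exothermic. The forecaster argued that the acetyl group would make nitrogen a weaker nucleophile and raise the barrier. It mistakenly reasoned that the same group would make the sulfilimine less stable, when in fact the acetyl stabilises it by delocalising the negative charge on nitrogen, and on that mistaken premise it expected that the two effects would roughly cancel. The forecaster assumed that the methyl on C7 would help a little as the carbon-sulfur bond loosens. To the forecaster the furan ring should stabilise the sulfur at the transition state. The forecaster then guessed a figure for the barrier. It guessed a distance for each of the two bonds, with the carbon-sulfur bond stretched and not severed and the new carbon-nitrogen contact still long. The forecaster reasoned that a clearly downhill step should have a transition state that would resemble the reactant. The forecaster concluded that this transition state would be early.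

Now we turn to the calculation. What follows is electronic energy at B3LYP-D3(BJ)/def2-TZVP on geometries from B3LYP-D3(BJ)/def2-SVP in the gas phase, with each barrier counted from the reactant at its lowest located minimum, wherever nothing else is named. The saddle point has a single imaginary frequency of 213i cm-1. The path runs in one stage.

How high is the saddle point? The climb comes out as a barrier that comes to 15.7 kcal/mol above the reactant at its lowest located minimum, in electronic energy at B3LYP-D3(BJ)/def2-TZVP//B3LYP-D3(BJ)/def2-SVP in the gas phase. The blind forecast of 20.0 kcal/mol for the barrier in electronic energy above the reactant at its lowest located minimum at B3LYP-D3(BJ)/def2-TZVP//B3LYP-D3(BJ)/def2-SVP in the gas phase proved 4.3 kcal/mol too high. Over the full step the calculation arrives at a reaction energy that comes to -24.4 kcal/mol between the reactant and the product, each at its lowest located minimum, in electronic energy at B3LYP-D3(BJ)/def2-TZVP//B3LYP-D3(BJ)/def2-SVP in the gas phase.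

Now the carbon-sulfur bond. We write up C4-S9 measuring 1.90 Å at the reactant end of the path and C4-S9 measuring 2.54 Å at the transition state. The forecast of 2.40 Å for C4-S9 proved 0.14 Å too short, which counts as a hit.

On to the carbon-nitrogen contact, where the board gets C5-N2 measuring 1.45 Å at the product end of the path and C5-N2 measuring 2.31 Å at the transition state. The forecast of 2.20 Å for C5-N2 proved 0.11 Å too short, which counts as a hit.

Charges are IAO charges and bond orders are Wiberg bond orders in the IAO basis, at B3LYP-D3(BJ)/def2-SVP. The two reacting bonds show a bond order of 0.29 for C5-N2 at the transition state and a bond order of 0.28 for C4-S9. Along the allyl carbons we have a bond order of 1.47 for C7-C4 and a bond order of 1.45 for C5-C7. On sulfur we note S9 with a charge of 0.88 e at the reactant end of the path and S9 with a charge of 0.57 e at the transition state. For nitrogen the pair is N2 with a charge of -0.67 e at the reactant end of the path and N2 with a charge of -0.56 e at the transition state.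

How far has each bond come? C5-N2 has made 28% of its change in bond order, and C4-S9 has made 65% of its change in bond order. Along the path C5-N2 lags behind C4-S9. C5-N2 makes up 73% of the stretching of the two forming and breaking bonds in the imaginary mode, and C4-S9 makes up 27% of the stretching of the two forming and breaking bonds in the imaginary mode.

Where does that leave the saddle point on the path? On average the two forming and breaking bonds stand at 47% of their change in bond order at the transition state. The blind forecast that the transition state would be early does not hold: this is a central transition state. On the same geometries the more reliable ωB97M-V/def2-TZVP gives this step a barrier of 23.1 kcal/mol.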